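`[CH:2]#[N+:4][O-:5].O=C1CCC[CH:8]=[C:3]1F`

Note to self on this one. The ring of five atoms in which the bonds change runs C2, N4, O5, C3, C8, and two molecules supply it. The small molecule is `[CH:2]#[N+:4][O-:5]`: C2 carries one hydrogen and is triple-bonded to N4, N4 has the formal positive charge, and O5, on N4, has the formal negative charge. That hydrogen is the only substituent on the reacting carbon of this molecule. The other molecule is `O=C1CCC[CH:8]=[C:3]1F`, a six-membered carbon ring holding a ketone. Its ring double bond joins C8 and C3. C3 bears fluorine and is bonded directly to the carbonyl carbon. C8 bears one hydrogen and is bonded to a ring methylene, the end of a chain of three methylene groups that runs back to the carbonyl carbon.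

Now what happens at these atoms. Two bonds form, C2-C8 and O5-C3, and these close the five-membered ring. C8-C3 drops to a single bond, and C2-N4 drops from a triple to a double bond, as drawn. O5 stays attached to N4, and the formal charges are gone from the drawing.

The product is `O=C1CCC[C@@H:8]2[CH:2]=[N:4][O:5][C@:3]12F`, two fused rings, a five-membered one with C2, N4 and O5 in it and the original six-membered one, sharing the bond between C3 and C8. The hydrogen from the small molecule is still on C2, which is now the carbon of the ring's double bond. Fluorine is still on C3, which has no hydrogen and sits between O5 and the carbonyl carbon. C8 keeps its hydrogen. The ketone and the three methylene groups stand unchanged in the six-membered ring. Both fusion carbons, C3 and C8, are drawn as stereocentres.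

A card of this reaction's class is counted over 51 reactions that we have computed ourselves, each with a path that joins its two ends; each is, as drawn, a 1,3-dipolar cycloaddition of a nitrile oxide to an alkene; all of them pair a nitrile oxide with a cyclic enone, and vary in the group on the nitrile oxide's carbon and in the group on the double-bond carbon beside the carbonyl carbon of the cyclohexenone. The level is ωB97M-V/def2-TZVP//B3LYP-D3(BJ)/def2-SVP in the gas phase, the energies are electronic, and a barrier counts from the separated molecules. The card's median barrier is 12.2 kcal/mol, and eight of ten of its barriers lie between 8.6 kcal/mol and 14.5 kcal/mol. With each member left out in turn, the median of the others misses its barrier by 2.0 kcal/mol on the mean and comes within two kcal/mol for 57% of them. Made without this reaction, the estimate is 12.1 kcal/mol. The calculation gives a barrier of 14.6 kcal/mol. That lies at the upper edge of the span of the card's middle eight tenths. The estimate came out 2.5 kcal/mol too low, a miss about as large as the card's mean error of 2.0 kcal/mol. At the saddle point, for C2-C8 the card's middle eight tenths run from 2.12 Å to 2.28 Å, the card's estimate is 2.21 Å, the calculated length 2.13 Å; for O5-C3 the card's middle eight tenths run from 2.20 Å to 2.56 Å, the card's estimate is 2.31 Å, the calculated length 2.50 Å. The saddle point is early, judged by how far the bond changes have come.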